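The bonds to be made in `COC(=O)[c:8]1c(=O)o[cH:6][cH:7][cH:2]1.CCS[CH:4]=[CH2:9]>>CCS[C@@H:4]1[C@@H:6]2OC(=O)[C@@:8](C(=O)OC)([CH:2]=[CH:7]2)[CH2:9]1` are C8-C9 and C6-C4, and nothing has to be broken outright. As drawn, from left to right, this step is a Diels-Alder reaction of a 2-pyrone with an alkene. The six-membered ring of `COC(=O)[c:8]1[cH:2][cH:7][cH:6]oc1=O` is the pyrone: C8, C2, C7 and C6 form its four-carbon diene stretch, with the ring oxygen on C6 and the ring carbonyl carbon on C8 closing the ring between those two ends. C8 also carries the methyl ester group and no hydrogen, while C2, C7 and C6 carry one hydrogen each. The alkene `[CH2:9]=[CH:4]SCC` is ethyl vinyl sulfide: C4 bears the ethylthio group and one hydrogen, and C9 is the methylene end. The new bonds join the ester-bearing carbon C8 to the methylene end C9, and the oxygen-bearing carbon C6 to the sulfur-bearing carbon C4. As drawn, the pyrone has double bonds at C8-C2 and C7-C6, with C2-C7 single between them. C8-C2 drops to a single bond, C7-C6 drops to a single bond, and C2-C7 rises to a double bond. In the alkene, C9-C4 drops to a single bond. The ring oxygen and the ring carbonyl carbon appear in none of the changing bonds, and the lactone link stays as drawn. The product `CCS[C@H:4]1[CH2:9][C@:8]2(C(=O)OC)[CH:2]=[CH:7][C@H:6]1OC2=O` is a bridged lactone with a new six-membered carbon ring, C8, C9, C4, C6, C7 and C2. C6 and C8 are now bridgeheads, linked by three two-atom bridges: the lactone link, the alkene unit C7 and C2, and the saturated unit C4 and C9. C8 is now a quaternary carbon, and the ethylthio group sits on C4, beside the bridgehead C6. Electronic energies in the gas phase, barriers from the separated molecules; both levels on geometries from B3LYP-D3(BJ)/def2-SVP. This step's barrier reads 16.5 kcal/mol at B3LYP-D3(BJ)/def2-SVP and 21.6 kcal/mol at B3LYP-D3(BJ)/def2-TZVP, a move by +5.1 kcal/mol. Its class, 36 steps computed alike, has a median of +4.8 kcal/mol for that change, with eight of ten from +3.5 kcal/mol to +6.1 kcal/mol: this step lies inside that span. In eight of ten or more of these steps the class's median, added to the barrier at B3LYP-D3(BJ)/def2-SVP, gave the barrier at B3LYP-D3(BJ)/def2-TZVP to within 1.3 kcal/mol: on a next step of the class computed alike allow for that much. This step's own sum, 21.3 kcal/mol, misses its barrier at B3LYP-D3(BJ)/def2-TZVP by 0.3 kcal/mol: within the allowance; with nothing added the two barriers lie 5.1 kcal/mol apart; this step is itself among the 36 steps counted.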